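I start from the bonds in `CC(=O)OC[C@H:3](C(C)C)[C:1](=O)[N:2]=[N+:7]=[N-:6]>>CC(=O)OC[C@H:3](C(C)C)[N:2]=[C:1]=O.[N:7]#[N:6]`. N2-N7 has to break. C3-C1 has to break. C3-N2 has to form. That makes two bonds broken and one made.

I read the rest off the drawing. On the left, N2 sits between C1 and N7, N7 carries the formal plus charge and N6 carries the formal minus charge. On the right, N2 sits between C1 and C3, so C3 has moved from carbon to nitrogen. C1-N2 rises to a double bond. N7-N6 rises to a triple bond, and those two atoms leave as dinitrogen. C3 keeps its hydrogen, its isopropyl group and its acetoxymethyl arm. C1 keeps its oxygen. The step drawn here, read from left to right, is a Curtius rearrangement.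

One saddle point lies between the two ends. Now my questions. How high is it? Which number do I call its barrier? How far does that number move when the geometries stay and the level changes?

I settle the convention now. Energies are given in electronic energy at ωB97M-V/def2-TZVP//B3LYP-D3(BJ)/def2-SVP in the gas phase, unless something else is named, and a barrier is counted from the reactant at its lowest located minimum. On that footing, the climb comes out as a barrier of 26.7 kcal/mol in electronic energy above the reactant at its lowest located minimum at ωB97M-V/def2-TZVP//B3LYP-D3(BJ)/def2-SVP in the gas phase.

Now I hold the geometries and change the level. On the geometries optimised at B3LYP-D3(BJ)/def2-SVP, the saddle point's and those of the minima on both sides, the barrier in electronic energy above the reactant at its lowest located minimum in the gas phase comes to 34.9 kcal/mol at B3LYP-D3(BJ)/def2-SVP, 33.9 kcal/mol at PBE0-D3(BJ)/def2-TZVP, 30.4 kcal/mol at ωB97X-D/6-311+G(d,p), 37.4 kcal/mol at ωB97X-D/def2-SVP and 26.7 kcal/mol at ωB97M-V/def2-TZVP.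

I take each shift one at a time, measured against the level that produced the geometries. Going from B3LYP-D3(BJ)/def2-SVP to PBE0-D3(BJ)/def2-TZVP//B3LYP-D3(BJ)/def2-SVP, in electronic energy in the gas phase, moves the barrier, counted from the reactant at its lowest located minimum, by 1.0 kcal/mol, which counts as about the same. Next, going from B3LYP-D3(BJ)/def2-SVP to ωB97X-D/6-311+G(d,p)//B3LYP-D3(BJ)/def2-SVP, in electronic energy in the gas phase, lowers the barrier, counted from the reactant at its lowest located minimum, by 4.5 kcal/mol. And going from B3LYP-D3(BJ)/def2-SVP to ωB97X-D/def2-SVP//B3LYP-D3(BJ)/def2-SVP, in electronic energy in the gas phase, raises the barrier, counted from the reactant at its lowest located minimum, by 2.5 kcal/mol.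

That closes the level question. Where does the step lead?

The path has a -49.6 kcal/mol reaction energy in electronic energy between the minima at the two ends of the path at B3LYP-D3(BJ)/def2-SVP in the gas phase. It also has a -57.2 kcal/mol reaction energy in electronic energy between the minima at the two ends of the path at ωB97M-V/def2-TZVP//B3LYP-D3(BJ)/def2-SVP in the gas phase.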